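Question: for the cycloaddition `F[C:6]([CH:3]=[CH2:1])=[CH2:5].O=C1C=CC(=O)[CH:9]=[C:2]1F>>O=C1C=CC(=O)[C@@H:9]2[CH2:1][CH:3]=[C:6](F)[CH2:5][C@:2]12F`, how far does the computed barrier differ from one level of theory to another when the geometries are kept the same?

Answer. Start with the groups on the reacting atoms. The diene `[CH2:1]=[CH:3][C:6](=[CH2:5])F` has a chain of four carbons, C1, C3, C6 and C5. Its ends C1 and C5 are both methylene groups, C3 bears a hydrogen, and the inner carbon C6 bears a fluorine. The partner `O=C1C=CC(=O)[C:2](F)=[CH:9]1` is a ring of six carbons with two carbonyl groups and two double bonds. The reacting double bond is C9-C2. C2 bears a fluorine and C9 a hydrogen, and each of the two has a carbonyl carbon as its neighbour in the ring.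

From the drawn product `O=C1C=CC(=O)[C@@:2]2(F)[CH2:5][C:6](F)=[CH:3][CH2:1][C@@H:9]12` the changes can be listed. C1-C9 forms and C5-C2 forms. C1-C3 drops to a single bond, C6-C5 drops to a single bond and C9-C2 drops to a single bond, while C3-C6 rises to a double bond. The fluorine on C6 ends on the new double bond, and the fluorine on C2 ends on a ring-fusion carbon. At the saddle point the reacting atoms form a ring of six atoms, and its shape is exo.

How high is the barrier, and what does each of the other levels do to it? The saddle point and the minima on both sides were optimised at B3LYP-D3(BJ)/def2-SVP, and every other level is a single point on those geometries. The convention comes next: barriers are counted from the separated molecules; unless something else is named they are given in electronic energy, in the gas phase, at B3LYP-D3(BJ)/def2-SVP.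

The shifts are taken in the order of the names, beginning with the same functional and basis set minus the dispersion term: going from B3LYP-D3(BJ)/def2-SVP to B3LYP/def2-SVP//B3LYP-D3(BJ)/def2-SVP, in electronic energy in the gas phase, raises the barrier, counted from the separated molecules, by 10.7 kcal/mol. With the other basis set, going from B3LYP-D3(BJ)/def2-SVP to B3LYP-D3(BJ)/6-31G(d)//B3LYP-D3(BJ)/def2-SVP, in electronic energy in the gas phase, moves the barrier, counted from the separated molecules, by 0.4 kcal/mol, which counts as about the same. For the next level, going from B3LYP-D3(BJ)/def2-SVP to M06-2X/def2-TZVP//B3LYP-D3(BJ)/def2-SVP, in electronic energy in the gas phase, raises the barrier, counted from the separated molecules, by 5.4 kcal/mol. For the remaining one, going from B3LYP-D3(BJ)/def2-SVP to PBE0-D3(BJ)/def2-SVP//B3LYP-D3(BJ)/def2-SVP, in electronic energy in the gas phase, lowers the barrier, counted from the separated molecules, by 1.9 kcal/mol.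

Now the barriers themselves: on the geometries optimised at B3LYP-D3(BJ)/def2-SVP, the saddle point's and those of the minima on both sides, the barrier in electronic energy above the separated molecules in the gas phase comes to 12.8 kcal/mol at B3LYP-D3(BJ)/def2-SVP, 23.5 kcal/mol at B3LYP/def2-SVP, 12.4 kcal/mol at B3LYP-D3(BJ)/6-31G(d), 18.2 kcal/mol at M06-2X/def2-TZVP and 10.9 kcal/mol at PBE0-D3(BJ)/def2-SVP.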